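On the board we have two molecules before anything changes, and here is the whole change with its labels: `Cl[C:6]([CH:9]=[CH2:2])=[CH2:3].C1CC1[CH:7]=[O:4]>>Cl[C:6]1=[CH:9][CH2:2][C@@H:7](C2CC2)[O:4][CH2:3]1`. Partner A is `[CH2:2]=[CH:9][C:6](=[CH2:3])Cl`, which bears C2, C3, C6 and C9, and partner B is `[O:4]=[CH:7]C1CC1`, which bears O4 and C7. As drawn, partner A is a chain of four carbons with two double bonds and a chlorine on an inner carbon; partner B is an aldehyde group hanging on a cyclopropyl ring. Two bonds form, C2-C7 and C3-O4, and a ring of six atoms closes. In the calculation, the reactant end of the path is one complex in which the two partners lie side by side.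

In e, and in the order reactant end of the path, transition state, product end, the labelled atoms bear these IAO charges, at B3LYP-D3(BJ)/def2-SVP: C2 -0.27, -0.29, -0.25; C9 -0.14, -0.10, -0.16; C6 0.01, -0.04, -0.03; C3 -0.30, -0.13, -0.04; C7 0.27, 0.16, 0.11; O4 -0.40, -0.42, -0.39.

C7 is the carbonyl carbon, bonded to the oxygen O4 and to the cyclopropyl ring, and among the labelled atoms C7 has become more negative by 0.11 e on the way to the transition state, more than any other. C3 is the methylene end next to the chlorine-bearing carbon C6, the end that meets the oxygen, and the largest shift toward positive charge among the labelled atoms on the way to the transition state is C3's: 0.17 e. For the whole chlorine-bearing chain we read that partner A as a whole bears a net charge of +0.16 e at the transition state: it has given up that much negative charge to the other partner.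

Again reactant end, transition state, product end of the path: the Wiberg orders (IAO basis, at B3LYP-D3(BJ)/def2-SVP) of the bonds that change: C2-C7 0.01, 0.44, 0.99; C3-O4 0.01, 0.40, 0.98; C9-C6 1.08, 1.39, 1.86; C2-C9 1.90, 1.44, 1.02; C6-C3 1.86, 1.42, 1.00; C7-O4 1.87, 1.43, 0.94.

A synchronicity of 1 would mean that the bonds that form or break (C2-C7 and C3-O4) have all gone through the same share of their change in bond order at the transition state; it is 0.95, and the bonds that only change their order are not counted in it.

Reactant end of the path, transition state, product end: in that order, the sum of the Wiberg orders of the changing bonds that end at one atom: C7 (C2-C7 and C7-O4): 1.88, 1.87, 1.93, all three within 0.10 of each other; C3 (C3-O4 and C6-C3): 1.87, 1.82, 1.98, the transition state's neither the lowest nor the highest of the three by as much as 0.10.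

At the exo transition state the reacting atoms of the chain and of the aldehyde group form a ring of six atoms, and for the climb to it the calculation gives a 31.3 kcal/mol barrier in electronic energy above the separated molecules at ωB97M-V/def2-TZVP//B3LYP-D3(BJ)/def2-SVP in the gas phase.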